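`O=C[C:8]1=[C:3](c2ccccc2)[CH2:7][N:1]=[N:6][CH2:4]1`

Two methylene carbons hold the nitrogens of this ring: C7 is bonded to N1, and C4 to N6. Next to them stand the two carbons of the ring's carbon-carbon double bond, C3 with a phenyl ring and C8 with an aldehyde group. The step as drawn is `O=C[C:8]1=[C:3](c2ccccc2)[CH2:7][N:1]=[N:6][CH2:4]1>>O=C[C:8]([C:3](c1ccccc1)=[CH2:7])=[CH2:4].[N:1]#[N:6]`. As drawn, from left to right, this step is a retro-Diels-Alder loss of dinitrogen from a 3,6-dihydropyridazine to a diene.

Which bonds change? C7-N1 and C4-N6 break, and dinitrogen leaves. C3-C8 drops to a single bond, while C7-C3 and C8-C4 each rise to a double bond. N6-N1, drawn double in the ring, ends as the triple bond of dinitrogen.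

What would one expect from these structures alone? The forecaster reasoned that both carbon-nitrogen bonds would break at the same time in a six-electron pericyclic motion. It reasoned that this motion would weaken both bonds. The aldehyde and phenyl groups should spread the allylic character developing at C3 and C8 and so shave the barrier. The forecaster expected a downhill step. It reasoned that two new carbon-carbon pi bonds, the extra pi bonding of dinitrogen and conjugation in the new diene would outweigh the loss of two carbon-nitrogen single bonds and the ring.

How high is the barrier? Energies are given in electronic energy at ωB97M-V/def2-TZVP//B3LYP-D3(BJ)/def2-SVP in the gas phase, unless something else is named, and a barrier is counted from the reactant at its lowest located minimum. The calculation arrives at a 13.8 kcal/mol barrier in electronic energy above the reactant at its lowest located minimum at ωB97M-V/def2-TZVP//B3LYP-D3(BJ)/def2-SVP in the gas phase. The blind forecast of 31.0 kcal/mol for the barrier in electronic energy above the reactant at its lowest located minimum at ωB97M-V/def2-TZVP//B3LYP-D3(BJ)/def2-SVP in the gas phase was 17.2 kcal/mol too high.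

Does the count depend on where it starts? The minimum at the reactant end of the path is a starting point of its own, and from it the calculation has a 13.9 kcal/mol barrier in electronic energy above the minimum at the reactant end of the path at ωB97M-V/def2-TZVP//B3LYP-D3(BJ)/def2-SVP in the gas phase.

What does the choice of level do to the number? The barrier in electronic energy above the reactant at its lowest located minimum in the gas phase, always with the saddle point and the minima on both sides as optimised at B3LYP-D3(BJ)/def2-SVP, comes to 10.7 kcal/mol at B3LYP-D3(BJ)/def2-SVP, 10.2 kcal/mol at B3LYP-D3(BJ)/6-31G(d), 12.8 kcal/mol at M06-2X/def2-TZVP, 16.6 kcal/mol at ωB97X-D/def2-SVP and 13.8 kcal/mol at ωB97M-V/def2-TZVP. Taking the shifts one at a time, in electronic energy in the gas phase, the change from B3LYP-D3(BJ)/def2-SVP to B3LYP-D3(BJ)/6-31G(d)//B3LYP-D3(BJ)/def2-SVP moves the barrier, counted from the reactant at its lowest located minimum, by 0.5 kcal/mol, which counts as about the same. Next, in electronic energy in the gas phase, the change from B3LYP-D3(BJ)/def2-SVP to M06-2X/def2-TZVP//B3LYP-D3(BJ)/def2-SVP raises the barrier, counted from the reactant at its lowest located minimum, by 2.1 kcal/mol. Then, in electronic energy in the gas phase, the change from B3LYP-D3(BJ)/def2-SVP to ωB97X-D/def2-SVP//B3LYP-D3(BJ)/def2-SVP raises the barrier, counted from the reactant at its lowest located minimum, by 5.9 kcal/mol.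

And a surrounding continuum? Going from the gas phase to a conductor-like polarizable continuum model of toluene at B3LYP-D3(BJ)/def2-SVP, in electronic energy, raises the barrier, counted from the reactant at its lowest located minimum, by 1.3 kcal/mol, and going from the gas phase to the SMD (solvation model based on density) continuum model of toluene at B3LYP-D3(BJ)/def2-SVP, in electronic energy, raises the barrier, counted from the reactant at its lowest located minimum, by 1.9 kcal/mol. Then comes the other medium: going from the gas phase to a conductor-like polarizable continuum model of acetonitrile at B3LYP-D3(BJ)/def2-SVP, in electronic energy, raises the barrier, counted from the reactant at its lowest located minimum, by 2.3 kcal/mol, and going from the gas phase to the SMD (solvation model based on density) continuum model of acetonitrile at B3LYP-D3(BJ)/def2-SVP, in electronic energy, raises the barrier, counted from the reactant at its lowest located minimum, by 3.4 kcal/mol.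

Where does the step lead? The path shows a reaction energy in electronic energy between the minima at the two ends of the path at B3LYP-D3(BJ)/def2-SVP in the gas phase that comes to -28.3 kcal/mol. The step closes with a reaction energy in electronic energy between the minima at the two ends of the path at ωB97M-V/def2-TZVP//B3LYP-D3(BJ)/def2-SVP in the gas phase that comes to -34.5 kcal/mol. The calculation also records a reaction energy in electronic energy between the separate, relaxed molecules of the two sides at ωB97M-V/def2-TZVP//B3LYP-D3(BJ)/def2-SVP in the gas phase that comes to -33.1 kcal/mol. The blind forecast of -50.0 kcal/mol for the reaction energy in electronic energy between the separate, relaxed molecules of the two sides at ωB97M-V/def2-TZVP//B3LYP-D3(BJ)/def2-SVP in the gas phase was 16.9 kcal/mol too low.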